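`Br[C@@H:7]1[CH2:3][CH:4]=[N:9]1`

Bromine sits on C7, and that is the one substituent in the molecule: C7 otherwise carries a single hydrogen and is the stereocentre as drawn. The neighbours of C7 in the ring are the methylene carbon C3 and the nitrogen N9. N9 carries no substituent and is double-bonded to C4, which has one hydrogen. The reactant is a single ring of four atoms.

The reaction as drawn: `Br[C@@H:7]1[CH2:3][CH:4]=[N:9]1>>Br/[CH:7]=[N:9]\[CH:4]=[CH2:3]`.

The step drawn here, read from left to right, is a four-electron ring opening of a 1-azetine.

On the right the ring has gone. Bromine is still on C7, C7 is now double-bonded to N9, and N9 carries C4, which ends in the methylene carbon C3. Reading the bonds off both sides, C3-C7 breaks, and it is the only bond that does. No bond forms between atoms that were unbonded. C3-C4 rises to a double bond, N9-C7 rises to a double bond, and C4-N9 drops to a single bond.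

By bond order is meant the Wiberg bond order in the IAO basis, by charge the IAO charge, at B3LYP-D3(BJ)/def2-SVP.

So there are four things to ask about the saddle point. How long is C3-C7 there? How far has that bond gone towards breaking? Where do the three bonds that shift order stand? And what happens to the charge at the two carbons that are coming apart?

Start with the length. The path opens with C3-C7 measuring 1.55 Å at the reactant end of the path, and the saddle point has C3-C7 measuring 2.14 Å at the transition state.

Now the progress of that same bond. C3-C7 has covered 45% of the way to its product bond order.

Around the ring, the optimised structure has C3-C4 with a bond order of 1.36, N9-C7 with a bond order of 1.39 and C4-N9 with a bond order of 1.54.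

Where does that put the saddle point between the two ends? This is a central transition state, and the path runs in one stage.

Next, the two carbons of the breaking bond, each compared with itself. For C3 the calculation has a charge of -0.29 e on C3 at the reactant end of the path and a charge of -0.33 e on C3 at the transition state. The bromine-bearing carbon has a charge of -0.02 e on C7 at the reactant end of the path and a charge of -0.02 e on C7 at the transition state.

That leaves the height of the climb and the place where the step ends. Unless something else is named, an energy here is an electronic energy at ωB97M-V/def2-TZVP on geometries from B3LYP-D3(BJ)/def2-SVP in the gas phase, and a barrier is counted from the reactant at its lowest located minimum.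

The climb to the saddle point comes out as a barrier in electronic energy above the reactant at its lowest located minimum at ωB97M-V/def2-TZVP//B3LYP-D3(BJ)/def2-SVP in the gas phase that comes to 44.8 kcal/mol.

The step closes with a reaction energy of -7.2 kcal/mol in electronic energy between the separate, relaxed molecules of the two sides at ωB97M-V/def2-TZVP//B3LYP-D3(BJ)/def2-SVP in the gas phase.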